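`[CH2:5]=[N+:7]=[N-:1].CN(C)C(=O)[CH:3]=[C:4](C)C`

We start by drawing a ring of five atoms on the board and writing in C5, N7, N1, C4 and C3. Three of these atoms, C5, N7 and N1, belong to the diazo compound, and the remaining two, C3 and C4, belong to the alkene. Here is the whole step as drawn, with those labels on the reacting atoms: `[CH2:5]=[N+:7]=[N-:1].CN(C)C(=O)[CH:3]=[C:4](C)C>>CN(C)C(=O)[C@@H:3]1[CH2:5][N:7]=[N:1][C:4]1(C)C`. As drawn, from left to right, this step is a 1,3-dipolar cycloaddition of a diazo compound to an alkene.

Let us read the left side slowly. C5 is the methylene end of the diazo compound, joined by a double bond to N7, which bears the formal positive charge, and N7 is joined in turn to N1, which bears the formal negative charge. In the alkene, C3 carries one hydrogen and the dimethylamide group, C4 carries two methyl groups, and a double bond joins C3 to C4. Now the right side. Two bonds form: C5-C3 is a new bond, and N1-C4 is a new bond. C5-N7 drops to a single bond, and C3-C4 drops to a single bond. The formal charges are gone, N7 and N1 stand side by side in the ring with a double bond between them, C4 keeps both of its methyl groups next to N1, and C3 keeps the dimethylamide group next to C5. So the five atoms we wrote down are now a closed ring.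

We fix our terms now. Our energies keep to one convention: the setting, unless another is named: electronic energy, B3LYP-D3(BJ)/def2-SVP, the gas phase, with a barrier measured from the complex of the two partners. Bond orders are Wiberg bond orders in the IAO basis. The path has a single stage.

Now we follow that path from the left side of the board toward the right, starting with the transition state. Where does the transition state lie? 40% of the stretch of the path in which the bonds change lies before the transition state. How high does it stand? In the calculation the climb comes out as a barrier of 21.2 kcal/mol in electronic energy above the complex of the two partners at B3LYP-D3(BJ)/def2-SVP in the gas phase. Beside it stands a barrier of 22.0 kcal/mol in electronic energy above the complex of the two partners at ωB97M-V/def2-TZVP//B3LYP-D3(BJ)/def2-SVP in the gas phase. How far have the two forming bonds come there? Early or late is judged here by the bond orders: on average the two forming bonds have come 33% of their way at the transition state (early under 40%, late over 60%), which makes it early; the place on the way, in per cent of the stretch, is a second measure.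

We walk on along the path and look at the pair C5 and C3 and the pair N1 and C4. What do C5-C3 and N1-C4 look like at the middle of the stretch? Once 50% of the stretch of the path in which the bonds change lies behind, the electronic energy at B3LYP-D3(BJ)/def2-SVP in the gas phase has come to 19.6 kcal/mol above the complex of the two partners; C5-C3 measures 2.14 Å (bond order 0.49), N1-C4 measures 2.12 Å (0.43).

Further on, we keep our eyes on the same atoms, C3 and C5, C4 and N1. Once 96% of that stretch lies behind, the energy has come to -15.2 kcal/mol; C5-C3 measures 1.60 Å (bond order 0.94), N1-C4 measures 1.67 Å (0.86). From the point at 96% of that stretch the energy has 9.4 kcal/mol yet to fall to the minimum at the product end of the path. The calculation gives a reaction energy of -24.6 kcal/mol in electronic energy between the minima at the two ends of the path at B3LYP-D3(BJ)/def2-SVP in the gas phase. On the same geometries the more reliable ωB97M-V/def2-TZVP gives this step a reaction energy of -33.2 kcal/mol.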